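`c1ccc([C:7]([CH:2]=[C:9]=[O:4])=[O:5])cc1.CC(C)[CH:8]=[O:6]>>CC(C)[C@@H:8]1[O:5][C:7](c2ccccc2)=[CH:2][C:9](=[O:4])[O:6]1`

`c1ccc([C:7]([CH:2]=[C:9]=[O:4])=[O:5])cc1.COC[CH:8]=[O:6]>>COC[C@H:8]1[O:5][C:7](c2ccccc2)=[CH:2][C:9](=[O:4])[O:6]1`

Read from left to right, both reactions drawn here are of one class: each is a [4+2] cycloaddition of an alpha-oxoketene with a carbonyl compound to a 1,3-dioxin-4-one.

The single change between the two structures lies in the group on C8: the isopropyl member carries an isopropyl group at that atom, and the methoxymethyl member carries a methoxymethyl group, joined through its methylene carbon. One reactant is the same molecule in both members, a ketene bearing a benzoyl group. In it, C2 is doubly bonded to C9, C9 is doubly bonded to O4, and C2 is joined to C7, which holds the phenyl ring and the ketone oxygen O5. The partner in each member is an aldehyde, with O6 doubly bonded to C8 and a hydrogen on C8 beside the varied group. Two bonds form in both members, O5-C8 and C9-O6, and neither member has a bond drawn as breaking outright. C8-O6 drops to a single bond, as do O5-C7 and C2-C9, and C7-C2 rises to a double bond. The varied group stands directly on C8, an atom that gains a bond. Each product is a six-membered ring with two ring oxygens, a ring carbon between them that carries the varied group, a carbonyl group, and a carbon-carbon double bond bearing the phenyl ring.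

Either member's barrier starts from the separated molecules; every barrier below is an electronic energy in the gas phase; the energies at both levels rest on the geometries optimised at B3LYP-D3(BJ)/def2-SVP; two barriers that lie 1.0 kcal/mol or less apart count as too close to call.

At M06-2X/def2-TZVP the barrier is 3.7 kcal/mol for the isopropyl member and 5.6 kcal/mol for the methoxymethyl member: the isopropyl member has the lower barrier, by 1.9 kcal/mol.

The isopropyl member's barrier stands at 2.4 kcal/mol and the methoxymethyl member's at 4.1 kcal/mol at ωB97M-V/def2-TZVP; the gap is 1.7 kcal/mol, and the lower barrier is the isopropyl member's.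

Going from M06-2X/def2-TZVP to ωB97M-V/def2-TZVP, the barrier of the isopropyl member moves by -1.3 kcal/mol, that of the methoxymethyl member by -1.5 kcal/mol; with its sign, as the methoxymethyl member's barrier less the isopropyl member's, the gap reads +1.9 kcal/mol and then +1.7 kcal/mol: a move of 0.2 kcal/mol.

With 628 pairs of 377 reactions of this class counted, 1.3 kcal/mol is the median size of a barrier's move and 0.3 kcal/mol that of a gap's; eight of ten gaps move by 0.6 kcal/mol or less; of the 302 pairs whose gap is called at M06-2X/def2-TZVP, the order at ωB97M-V/def2-TZVP is the same in 245, the reverse in none and too close to call in 57; this pair is one of those counted.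

For a further pair of this class, the gap at ωB97M-V/def2-TZVP is usually found within 0.6 kcal/mol of the gap at M06-2X/def2-TZVP; a single barrier is another matter: its median move, 1.3 kcal/mol, is at least twice the gap's, 0.3 kcal/mol; the 0.6 kcal/mol comes from the spread of the gaps' moves and says nothing of the error of either level.

Here the gap moves by 0.2 kcal/mol, which is within the allowance of 0.6 kcal/mol; the order of the two holds, with the isopropyl member the lower at M06-2X/def2-TZVP as at ωB97M-V/def2-TZVP.

How often such an estimate holds was counted on some computed cases of the class; for further cases it may hold less often.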